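Notes on this one, for later. The forecaster saw the structures, the bonds that change, the level, the medium and what was asked; it saw no number of the calculation.

The step as drawn: `c1(c(c([c:8]([O-:6])c(Cl)c1)CN(C[C@H]1CCCO1)C)Cl)Cl.[Br:9][CH2:2]C=C>>C([CH2:2][O:6][c:8]1c(cc(c(c1CN(C[C@H]1CCCO1)C)Cl)Cl)Cl)=C.[Br-:9]`. The drawing shows a substitution of halide by an aryloxide.

Reading the drawing: O6 stands on C8 of a six-membered ring that bears three chlorines. One ring neighbour of C8 carries a chlorine, and the other carries the aminomethyl arm. The nitrogen of that arm bears a methyl group and a link to a five-membered oxygen ring. O6 holds the formal negative charge of the substrate. C2 is the methylene carbon of the allyl bromide and carries Br9. O6-C2 forms and C2-Br9 breaks. In the product O6 is bonded to C2, and Br9 stands alone as bromide.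

The forecaster reasoned that the vinyl group beside C2 should stabilise the transition state, and that bromide should be a very good leaving group. It reasoned that the three chlorines would pull charge out of the ring and leave O6 a weaker nucleophile than in plain phenoxide. The forecaster expected one chlorine and the aminomethyl arm beside the oxygen to add some cost. It reasoned that the barrier should stand above that of plain phenoxide. The forecaster judged the chlorinated phenoxide to be a fairly stabilised anion. It reasoned that the step should then be only moderately exothermic. The transition state should be roughly central, perhaps slightly early. The forecaster expected C2-Br9 to be stretched beyond its normal length at that point. It expected O6-C2 to stay well above its final length in a loose allylic transition state.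

Now the calculation. The source of both energies and geometries is OrbMol v2, a neural network potential. Barriers count from the two partners' complex, as gas-phase electronic energy, if nothing else is said.

How high is the step? The calculation puts it at a barrier of 14.8 kcal/mol. The blind forecast of 11.5 kcal/mol for the barrier lay 3.3 kcal/mol too low. The barrier is that of a single initial conformer.

What do the bonds look like at the transition state? GFN2-xTB yielded the Wiberg bond orders and the charges. For the two partners, the substrate has given up charge at the saddle point, and the allyl bromide has taken up charge at the saddle point. The saddle point has O6-C2 with a bond order of 0.30 in the transition state, beside C2-Br9 with a bond order of 0.43 and C8-O6 with a bond order of 1.34.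

Now the lengths, with the forming bond in view. The product has an O6-C2 length of 1.46 Å at the path's end. The saddle point has O6-C2 of length 2.00 Å at the transition state. The forecast of 2.03 Å for O6-C2 ended up 0.03 Å too long.

The bond being lost comes next. The reactant has C2-Br9 of length 1.98 Å at the start of the path. The saddle point has C2-Br9 at 2.53 Å at the saddle point. The guess of 2.33 Å for C2-Br9 came out 0.20 Å too short. The potential approximates ωB97M-V with def2-TZVPD.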